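`CC(=O)N(C)[C@H]1C[C@@:7]2(C)[N:3]=[CH:4][C@@H:1]1[N:5]=[N:2]2`

At the reacting atoms the drawing shows C7 carrying a methyl group and a methylene neighbour, while C1 carries one hydrogen and sits next to the ring carbon that holds an amide nitrogen with its own methyl and acetyl groups. The step as drawn is `CC(=O)N(C)[C@H]1C[C@@:7]2(C)[N:3]=[CH:4][C@@H:1]1[N:5]=[N:2]2>>CC(=O)N(C)[C@H]1C[C:7](C)=[N:3][CH:4]=[CH:1]1.[N:5]#[N:2]`. The step drawn here, read from left to right, is a retro-Diels-Alder loss of dinitrogen from the bicyclic adduct of an azine and an alkene. The starting material `CC(=O)N(C)[C@H]1C[C@@:7]2(C)[N:3]=[CH:4][C@@H:1]1[N:5]=[N:2]2` is a bicycle with C7 and C1 as its bridgeheads, linked by three bridges of two atoms each: the azo pair N2 and N5, the imine pair N3 and C4, and the saturated two-carbon bridge that holds the amide. Two bonds break, C7-N2 and N5-C1, and N2-N5 rises to a triple bond in the dinitrogen `N#N`. The other product, `CC(=O)N(C)[C@@H]1[CH:1]=[CH:4][N:3]=[C:7](C)C1`, is a six-membered ring with N3 as its one nitrogen, where C7-N3 rises to a double bond, C1-C4 rises to a double bond and C4-N3 drops to a single bond. C1 and C4 now each bear one hydrogen and share that new double bond. Gas phase, electronic energies, barriers from the reactant at its lowest located minimum; the geometries come from B3LYP-D3(BJ)/def2-SVP. 8.4 kcal/mol at M06-2X/def2-TZVP, 9.6 kcal/mol at ωB97M-V/def2-TZVP: this step's barrier moves by +1.2 kcal/mol between the two. The 376 steps of its class computed alike show +1.3 kcal/mol in the median for that change, eight of ten between +1.2 kcal/mol and +1.5 kcal/mol: this step lies at the lower edge of that span. For a next step of this class computed alike, add the class's median to its barrier at M06-2X/def2-TZVP and allow 0.2 kcal/mol either way for the barrier at ωB97M-V/def2-TZVP: of the steps counted, eight of ten or more bear that out. Taken as it is, this step's barrier at M06-2X/def2-TZVP misses the one at ωB97M-V/def2-TZVP by 1.2 kcal/mol; the sum with the median, 9.7 kcal/mol, is 0.1 kcal/mol off, within the allowance. This step belongs to the 376 steps counted.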